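Across `C[N-:1][N+:5]#[C:9]C(F)(F)F.C[C:2](C)=[CH2:8]>>C[N:1]1[N:5]=[C:9](C(F)(F)F)[CH2:8][C:2]1(C)C`, the bonds to be made are C9-C8 and N1-C2, and the multiple bonds to be reduced are C9-N5, which drops to a double bond, and C8-C2, which drops to a single bond. The step drawn here, read from left to right, is a 1,3-dipolar cycloaddition of a nitrile imine to an alkene.

The nitrile imine `C[N-:1][N+:5]#[C:9]C(F)(F)F` carries its formal charges on two adjacent nitrogens: N1 is drawn with the negative charge and N5 with the positive one. N1 bears a methyl group and is bonded to N5, and N5 is joined by a triple bond to C9. C9 bears the trifluoromethyl group, whose carbon holds three fluorine atoms. The chain of N1, N5 and C9 is the three-atom component of the step, with N1 and C9 as its two ends.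

The alkene `C[C:2](C)=[CH2:8]` has its double bond between C2 and C8. C8 is a methylene end with two hydrogens, and C2 bears two methyl groups and no hydrogen.

Each end of the chain meets one end of the alkene. C9 bonds to the methylene carbon C8, and N1 bonds to the carbon C2 with its two methyl groups. The new bond at N1 joins a nitrogen carrying one methyl group to a carbon carrying two, while C9-C8 joins the carbon that bears the trifluoromethyl group to a carbon that bears hydrogens alone. At the saddle point the reacting atoms N1, N5, C9, C8 and C2 form a ring of five atoms.

The product `C[N:1]1[N:5]=[C:9](C(F)(F)F)[CH2:8][C:2]1(C)C` is a ring of five atoms, running N1, N5, C9, C8, C2 and back to N1. N1-N5 is drawn as a single bond on both sides of the arrow, and the drawn formal charges are gone from both nitrogens. The one double bond of the ring is C9-N5. The substituents stay where they stood: the methyl group on N1, the trifluoromethyl group on C9 and the two methyl groups on C2, with C8 as a ring methylene between C9 and C2. All atoms of both reactants are kept in this one product.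

A bond's progress is the share made of its change in Wiberg bond order from end to end of the path; the energies, electronic, in the gas phase, at B3LYP-D3(BJ)/def2-SVP, count from the complex of the two partners. 8.6 kcal/mol is the barrier, -63.6 kcal/mol the reaction energy. The saddle point in numbers: C9-C8 2.27 Å (bond order 0.25) and N1-C2 2.65 Å (bond order 0.13). The 273 steps of its class, computed alike, have a median of 23% for how far the two forming bonds have come at the saddle point, and eight of ten lie between 19% and 26%; here it is 20% on the mean: this step lies at the lower edge of that span. Halved at the median of their reaction energies, -56.0 kcal/mol, these steps show a median of 22% at the saddle points of the more downhill half and of 25% in the other half: in this class the bonds have come less far at the saddle points of the more downhill steps; this step is of the more downhill half. Beside two other classes computed alike, from the most downhill on, each with its median reaction energy and the median of how far the bonds have come at its saddle points: this step's own class, 273 steps: -56.0 kcal/mol, 23%; 45 steps of the kind a 1,3-dipolar cycloaddition of an azimine to an alkene: -26.9 kcal/mol, 39%; 34 steps of the kind a Nazarov cyclisation: -2.8 kcal/mol, 45%.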